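How high is the barrier of this step, when one saddle point seems to come with several different numbers?

Look first at the drawing: `COc1ccc(-c2ccc[n:7]c2)cc1.[CH2:8]1[O:9][O:4]1>>COc1ccc(-c2ccc[n+:7]([O-:9])c2)cc1.[CH2:8]=[O:4]`. The ring nitrogen N7 carries no substituent of its own. The methoxyphenyl group stands on the ring carbon next but one to N7. The other partner is a three-membered ring of two oxygens and one methylene carbon. In that ring O9 is bonded to both O4 and C8. Reading across the arrow, the N7-O9 bond forms, the O9-O4 bond breaks, the O9-C8 bond breaks, and O4-C8 rises to a double bond. N7 ends with a formal positive charge and O9 with a formal negative one. The step drawn here, read from left to right, is an oxidation of a pyridine at nitrogen to its N-oxide by a dioxirane.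

A forecaster who saw only these structures would start from the lone pair on N7. The forecaster reasoned that this lone pair would attack O9 along the axis of the weak oxygen-oxygen bond. It reasoned that the departing fragment would become a stable carbonyl. The forecaster concluded that a weak ring bond and such a leaving group should ease the climb. It thought that the methoxyphenyl group should feed electron density into the ring and help slightly. The forecaster argued that the new carbon-oxygen pi bond and the opened ring should outweigh the cost of the step. It judged the new nitrogen-oxygen bond to be only moderately strong. It expected a reaction clearly downhill but short of extreme.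

Now for the energies. Unless something else is named, an energy here is an electronic energy at ωB97M-V/def2-TZVP on geometries from B3LYP-D3(BJ)/def2-SVP in the gas phase and a barrier is counted from the separated molecules. The calculation gives a 19.7 kcal/mol barrier above the separated molecules, in electronic energy at ωB97M-V/def2-TZVP//B3LYP-D3(BJ)/def2-SVP in the gas phase. The blind forecast of 12.0 kcal/mol for the barrier in electronic energy above the separated molecules at ωB97M-V/def2-TZVP//B3LYP-D3(BJ)/def2-SVP in the gas phase came out 7.7 kcal/mol too low.

Now go through the kinds of energy, one at a time. Bring in zero-point energy and the step shows a 19.7 kcal/mol barrier above the separated molecules, in electronic energy with zero-point energy at ωB97M-V/def2-TZVP//B3LYP-D3(BJ)/def2-SVP in the gas phase. Enthalpy comes next, with a 19.7 kcal/mol barrier above the separated molecules, in enthalpy at ωB97M-V/def2-TZVP//B3LYP-D3(BJ)/def2-SVP in the gas phase. The harmonic treatment then yields a 30.0 kcal/mol barrier above the separated molecules, in free energy (harmonic, 1 atm) at ωB97M-V/def2-TZVP//B3LYP-D3(BJ)/def2-SVP in the gas phase. Treating the low modes after Grimme yields a 31.2 kcal/mol barrier above the separated molecules, in free energy (low modes after Grimme, 1 atm) at ωB97M-V/def2-TZVP//B3LYP-D3(BJ)/def2-SVP in the gas phase.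

One more choice remains. The standard state of a free energy for dissolved species is a fixed reference concentration of every molecule, in place of a fixed reference pressure. With that choice the harmonic treatment yields a 28.1 kcal/mol barrier above the separated molecules, in free energy (harmonic, 1 M) at ωB97M-V/def2-TZVP//B3LYP-D3(BJ)/def2-SVP in the gas phase. The treatment after Grimme, with the same choice, yields a 29.3 kcal/mol barrier above the separated molecules, in free energy (low modes after Grimme, 1 M) at ωB97M-V/def2-TZVP//B3LYP-D3(BJ)/def2-SVP in the gas phase.

Now the level of theory. On the geometries optimised at B3LYP-D3(BJ)/def2-SVP, the saddle point's and those of the minima on both sides, the barrier in electronic energy above the separated molecules in the gas phase comes to 8.9 kcal/mol at B3LYP-D3(BJ)/def2-SVP, 9.1 kcal/mol at B3LYP-D3(BJ)/def2-TZVP, 23.2 kcal/mol at M06-2X/6-31G(d) and 19.7 kcal/mol at ωB97M-V/def2-TZVP. Going from B3LYP-D3(BJ)/def2-SVP to B3LYP-D3(BJ)/def2-TZVP//B3LYP-D3(BJ)/def2-SVP, in electronic energy in the gas phase, moves the barrier, counted from the separated molecules, by 0.2 kcal/mol: the two values count as about the same. In the same way, going from B3LYP-D3(BJ)/def2-SVP to M06-2X/6-31G(d)//B3LYP-D3(BJ)/def2-SVP, in electronic energy in the gas phase, raises the barrier, counted from the separated molecules, by 14.3 kcal/mol.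

Last comes where the step leads. The path closes with a -31.4 kcal/mol reaction energy between the minima at the two ends of the path, in electronic energy at ωB97M-V/def2-TZVP//B3LYP-D3(BJ)/def2-SVP in the gas phase. The geometry level gives a -38.4 kcal/mol reaction energy between the minima at the two ends of the path, in electronic energy at B3LYP-D3(BJ)/def2-SVP in the gas phase. The molecules show a -27.8 kcal/mol reaction energy between the separate, relaxed molecules of the two sides, in electronic energy at ωB97M-V/def2-TZVP//B3LYP-D3(BJ)/def2-SVP in the gas phase. The blind forecast of -37.0 kcal/mol for the reaction energy in electronic energy between the separate, relaxed molecules of the two sides at ωB97M-V/def2-TZVP//B3LYP-D3(BJ)/def2-SVP in the gas phase came out 9.2 kcal/mol too low.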